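`C[C:2]([CH:8]=[CH2:6])=[CH2:7].O=[N+]([O-])[C:4]#[C:1]C(F)(F)F`

The ring of atoms where the bonds change: at the saddle point the reacting atoms form a ring of six, running C6, C8, C2, C7, C1, C4, in this step: `C[C:2]([CH:8]=[CH2:6])=[CH2:7].O=[N+]([O-])[C:4]#[C:1]C(F)(F)F>>C[C:2]1=[CH:8][CH2:6][C:4]([N+](=O)[O-])=[C:1](C(F)(F)F)[CH2:7]1`.

As drawn, from left to right, this step is a Diels-Alder reaction with an alkyne as the dienophile.

Reading the drawing, the diene `[CH2:6]=[CH:8][C:2](=[CH2:7])C` carries a methyl group on C2, and the alkyne `O=[N+]([O-])[C:4]#[C:1]C(F)(F)F` has the nitro group on C4 and the trifluoromethyl group on C1. Two bonds form, C6-C4 and C7-C1. C8-C2 rises to a double bond. C6-C8 drops to a single bond, and so does C2-C7. C4-C1 is drawn triple on the left and double on the right.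

Note to self: the saddle point and the minima on both sides were optimised at B3LYP-D3(BJ)/def2-SVP, and every other level here is a single point on those geometries. Open questions: how high is the barrier at the geometry's own level, what reaction energy goes with it, and how far do these numbers differ at each other level?

Here the level is B3LYP-D3(BJ)/def2-SVP in the gas phase, energies are told in electronic energy and a barrier is measured from the separated molecules, save where something else is named.

The calculation gives a 2.2 kcal/mol barrier in electronic energy above the separated molecules at B3LYP-D3(BJ)/def2-SVP in the gas phase. For the step as a whole it has a reaction energy that comes to -88.2 kcal/mol in electronic energy between the separate, relaxed molecules of the two sides at B3LYP-D3(BJ)/def2-SVP in the gas phase.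

Next level: same basis set, dispersion term taken off. On those geometries it yields a 10.9 kcal/mol barrier in electronic energy above the separated molecules at B3LYP/def2-SVP//B3LYP-D3(BJ)/def2-SVP in the gas phase. Across the step there is a reaction energy that comes to -80.0 kcal/mol in electronic energy between the separate, relaxed molecules of the two sides at B3LYP/def2-SVP//B3LYP-D3(BJ)/def2-SVP in the gas phase. At B3LYP-D3(BJ)/def2-SVP, in electronic energy, the D3(BJ) dispersion term lowers the barrier, counted from the separated molecules, by 8.7 kcal/mol.

Now another functional, first with one basis set, then with a second. On the same geometries the first of these yields a 4.9 kcal/mol barrier in electronic energy above the separated molecules at M06-2X/6-31G(d)//B3LYP-D3(BJ)/def2-SVP in the gas phase. Its counterpart for the whole step is a reaction energy that comes to -92.2 kcal/mol in electronic energy between the separate, relaxed molecules of the two sides at M06-2X/6-31G(d)//B3LYP-D3(BJ)/def2-SVP in the gas phase. With B3LYP-D3(BJ)/def2-SVP as the reference, M06-2X/6-31G(d)//B3LYP-D3(BJ)/def2-SVP gives a barrier, counted from the separated molecules, that is 2.7 kcal/mol higher, in electronic energy in the gas phase.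

Switching the basis set, a single point on the same geometries yields a 7.6 kcal/mol barrier in electronic energy above the separated molecules at M06-2X/def2-TZVP//B3LYP-D3(BJ)/def2-SVP in the gas phase. Across the step it has a reaction energy that comes to -85.4 kcal/mol in electronic energy between the separate, relaxed molecules of the two sides at M06-2X/def2-TZVP//B3LYP-D3(BJ)/def2-SVP in the gas phase. With B3LYP-D3(BJ)/def2-SVP as the reference, M06-2X/def2-TZVP//B3LYP-D3(BJ)/def2-SVP gives a barrier, counted from the separated molecules, that is 5.4 kcal/mol higher, in electronic energy in the gas phase.

One more functional remains, a third, and on the same geometries it yields a 6.4 kcal/mol barrier in electronic energy above the separated molecules at ωB97X-D/def2-SVP//B3LYP-D3(BJ)/def2-SVP in the gas phase. For the step as a whole there is a reaction energy that comes to -94.8 kcal/mol in electronic energy between the separate, relaxed molecules of the two sides at ωB97X-D/def2-SVP//B3LYP-D3(BJ)/def2-SVP in the gas phase. With B3LYP-D3(BJ)/def2-SVP as the reference, ωB97X-D/def2-SVP//B3LYP-D3(BJ)/def2-SVP gives a barrier, counted from the separated molecules, that is 4.2 kcal/mol higher, in electronic energy in the gas phase.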